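Notes to self on the ring contraction of `C[C:5]1=[C:7](N)C[CH2:4][C:1]1=O`. The bonds at stake: C4-C7 forms and C4-C1 breaks. With labels the whole step is `C[C:5]1=[C:7](N)C[CH2:4][C:1]1=O>>C[C:5](=[C:1]=O)[C:7]1(N)C[CH2:4]1`.

Reading the reactant as drawn: a five-membered ring holding the carbonyl carbon C1, the methylene C4 next to it, an unlabelled methylene, then C7 with the amino group, then C5 with the methyl group. C5 and C7 share the ring double bond, and C5 is also bonded to C1. In the step, C4 lets go of C1 and attaches to C7. C7-C5 drops to a single bond. C1-C5 rises to a double bond. C1 keeps its oxygen, so the product `C[C:5](=[C:1]=O)[C:7]1(N)C[CH2:4]1` carries a ketene unit on C5, and C7, C4 and the unlabelled methylene make up a three-membered ring with the amino group still on C7.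

At the saddle point the reacting atoms C1, C4, C7 and C5 form a ring of four atoms.

Open questions for these notes. How high is the barrier at the level where the saddle point and the minima on both sides were optimised? What do the other two levels give as single points on those structures? What does the dispersion term do to the barrier? How endothermic is the step at each level?

Convention before any energy: the level is B3LYP-D3(BJ)/def2-SVP in the gas phase and the energies are given in electronic energy, unless something else is named; a barrier is counted from the minimum at the reactant end of the path.

Barriers come next, taking the geometry's own level, then the same one minus the dispersion term, then the third: with the saddle point and the minima on both sides kept as optimised at B3LYP-D3(BJ)/def2-SVP, the barrier in electronic energy above the minimum at the reactant end of the path in the gas phase comes to 76.8 kcal/mol at B3LYP-D3(BJ)/def2-SVP, 76.5 kcal/mol at B3LYP/def2-SVP and 77.8 kcal/mol at ωB97M-V/def2-TZVP.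

Reaction energies get their own paragraph. The geometry's own level yields a 50.4 kcal/mol reaction energy in electronic energy between the minima at the two ends of the path at B3LYP-D3(BJ)/def2-SVP in the gas phase. Leaving out the dispersion term, I have a 50.0 kcal/mol reaction energy in electronic energy between the minima at the two ends of the path at B3LYP/def2-SVP//B3LYP-D3(BJ)/def2-SVP in the gas phase. The third level comes with a 47.1 kcal/mol reaction energy in electronic energy between the minima at the two ends of the path at ωB97M-V/def2-TZVP//B3LYP-D3(BJ)/def2-SVP in the gas phase.

Now the shifts of the barrier, same order of levels. On the dispersion term: at B3LYP-D3(BJ)/def2-SVP, in electronic energy, the D3(BJ) dispersion term moves the barrier, counted from the minimum at the reactant end of the path, by 0.3 kcal/mol, which counts as about the same. For the third level: set against B3LYP-D3(BJ)/def2-SVP, ωB97M-V/def2-TZVP//B3LYP-D3(BJ)/def2-SVP raises the barrier, counted from the minimum at the reactant end of the path, by 1.1 kcal/mol, both in electronic energy in the gas phase.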